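Look first at what sits around the two bridgeheads of `COB(OC)[C:1]1=[CH:5][C@H:9]2[O:3][C:11](=O)[C@:10]1(C(F)(F)F)[CH:4]=[CH:6]2`. C10 carries the trifluoromethyl group and is bonded to the carbonyl carbon C11, to C4 of the alkene C4-C6, and to C1. C1 carries the boron atom with its two methoxy groups and is double-bonded to C5. C9 carries one hydrogen and is bonded to the lactone oxygen O3, to C5 and to C6.

The step as drawn is `COB(OC)[C:1]1=[CH:5][C@H:9]2[O:3][C:11](=O)[C@:10]1(C(F)(F)F)[CH:4]=[CH:6]2>>O=[C:11]=[O:3].COB(OC)[c:1]1[c:10](C(F)(F)F)[cH:4][cH:6][cH:9][cH:5]1`. As drawn, from left to right, this step is a retro-Diels-Alder loss of carbon dioxide from the bicyclic adduct of a 2-pyrone and an alkyne. The two bonds that break are C10-C11 and C9-O3. O3 and C11 go off as `O=C=O`, and C1, C5, C9, C6, C4 and C10 make up the benzene ring of `COB(OC)c1ccccc1C(F)(F)F`.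

From these structures the forecaster reasoned that the gain of the benzene ring would drive the step. The forecaster concluded that a product side so strongly downhill should place the transition state early. It expected C10-C11 to lengthen ahead of C9-O3. It reasoned that stretching C10-C11 would leave negative character on C10 for the trifluoromethyl group and the adjacent alkene to accept. It thought that breaking C9-O3 first would put a less favourable cationic character on the secondary allylic carbon C9. The forecaster assumed a single concerted event with one transition state and no intermediate. The forecaster reasoned that the boron group would make the loss of carbon dioxide somewhat easier by extending conjugation in the forming ring.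

Now to the calculation. What follows is electronic energy at B3LYP-D3(BJ)/def2-SVP in the gas phase wherever nothing else is named, with each barrier counted from the minimum at the reactant end of the path. The bond orders are of Wiberg's kind, in the IAO basis.

Where does the transition state lie? The transition state comes at 35% of the stretch of the path in which the bonds change. The bonds to watch there are C10-C11 and C9-O3: at 35% of the stretch of the path in which the bonds change the electronic energy at B3LYP-D3(BJ)/def2-SVP in the gas phase is 13.7 kcal/mol above the minimum at the reactant end of the path, with C10-C11 at 1.77 Å (bond order 0.63), C9-O3 at 1.92 Å (0.44). C9-O3 is further along than C10-C11 at the transition state.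

Do C10-C11 and C9-O3 change together or one after the other? The blind forecast that C10-C11 would change before C9-O3 along the path does not hold: along the path C9-O3 changes before C10-C11. C9-O3 is half changed at 35% of the stretch of the path in which the bonds change, and C10-C11 is half changed at 50% of that stretch.

As for the place of the saddle point, the blind forecast that the transition state would be early holds: judged by how far the bond changes have come at the transition state, 39% on average (under 40% early, over 60% late), the transition state is early; the per cent of the stretch says where it lies on the way, which is another measure. The blind forecast that the path would run in one stage holds: the path has a single stage.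

For the height of the climb, the calculation gives a barrier of 18.8 kcal/mol in electronic energy above the minimum at the reactant end of the path at ωB97M-V/def2-TZVP//B3LYP-D3(BJ)/def2-SVP in the gas phase. Along the path itself the climb is a barrier of 13.7 kcal/mol in electronic energy above the minimum at the reactant end of the path at B3LYP-D3(BJ)/def2-SVP in the gas phase. The blind forecast of 27.0 kcal/mol for the barrier in electronic energy above the minimum at the reactant end of the path at B3LYP-D3(BJ)/def2-SVP in the gas phase was 13.3 kcal/mol too high.

Then look again at C10-C11 and C9-O3: at 74% of the stretch of the path in which the bonds change the electronic energy at B3LYP-D3(BJ)/def2-SVP in the gas phase is 6.4 kcal/mol below the minimum at the reactant end of the path, with C10-C11 at 2.14 Å (bond order 0.20), C9-O3 at 2.22 Å (0.07). At 74% of that stretch the path is not yet at its end: the energy there lies 46.5 kcal/mol above the minimum at the product end of the path. The step has a reaction energy of -52.9 kcal/mol in electronic energy between the minima at the two ends of the path at B3LYP-D3(BJ)/def2-SVP in the gas phase.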